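The question: follow the step `C/[N+:6]([CH2-:4])=[CH:7]\[C:3](C)=O.C[Se][CH:9]=[CH2:5]>>C[Se][C@H:9]1[C@H:7]([C:3](C)=O)[N:6](C)[CH2:4][CH2:5]1` from the reactant end to the product end, and state where its barrier lies and how its bonds change.

Two bonds have to be made, C7-C9 and C4-C5, and no bond is drawn as breaking. In `[CH2-:4]/[N+:6](C)=[CH:7]/[C:3](C)=O`, C4 is a methylene carbon with a formal negative charge, bonded to N6, which bears a formal positive charge and a methyl group. N6 is also bonded to C7, and C7 carries the carbonyl carbon C3. In `[CH2:5]=[CH:9][Se]C`, C9 carries the methylseleno group and C5 is the methylene end of the alkene. C9-C5 drops to a single bond, and so does N6-C7. C4 bonds to C5 and C7 bonds to C9, so the chain through N6 is closed onto the alkene at both of its ends. The drawn product `C[Se][C@@H]1CCN(C)[C@H]1C(C)=O` holds a five-membered ring with one nitrogen in it, and the methylseleno group and the carbonyl group stand on neighbouring ring carbons.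

As drawn, from left to right, this step is a 1,3-dipolar cycloaddition of an azomethine ylide to an alkene.

The transition state in the calculation has the exo shape, with the methylseleno group as reference group, and it is s-cis with respect to the carbonyl group on C7.

For the path, what follows is electronic energy at B3LYP-D3(BJ)/def2-SVP in the gas phase, with each barrier counted from the complex of the two partners, wherever nothing else is named. The bond orders are of Wiberg's kind, in the IAO basis. On the climb, the pairs to look at are C7-C9 and C4-C5. The point at 25% of the stretch of the path in which the bonds change has an electronic energy at B3LYP-D3(BJ)/def2-SVP in the gas phase of 5.1 kcal/mol above the complex of the two partners, with 2.75 Å for C7-C9 (bond order 0.11), 2.41 Å for C4-C5 (0.19).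

Where does the transition state lie? The transition state comes at 37% of the stretch of the path in which the bonds change. How high is the barrier? The calculation gives a 6.7 kcal/mol barrier above the complex of the two partners, in electronic energy at B3LYP-D3(BJ)/def2-SVP in the gas phase. Beside that figure stands a 9.4 kcal/mol barrier above the complex of the two partners, in electronic energy at ωB97M-V/def2-TZVP//B3LYP-D3(BJ)/def2-SVP in the gas phase.

How far have the two forming bonds come at the transition state, on average? The two forming bonds have made 30% of their change in bond order at the transition state, on average: by that measure (under 40% early, over 60% late) it is early; where it lies on the way, in per cent of the stretch, is another measure.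

Do C7-C9 and C4-C5 change together or one after the other? Along the path C7-C9 lags behind C4-C5. In terms of the path, C4-C5 reaches half of its change at 43% of the stretch of the path in which the bonds change, and C7-C9 reaches half of its change at 65% of that stretch. Along the path the bonds change in one stage.

The bonds to look at next are C7-C9 and C4-C5 once more. The point at 75% of the stretch of the path in which the bonds change has an electronic energy at B3LYP-D3(BJ)/def2-SVP in the gas phase of 14.2 kcal/mol below the complex of the two partners, with 2.20 Å for C7-C9 (bond order 0.59), 1.58 Å for C4-C5 (0.94). From the point at 75% of that stretch the energy has 28.3 kcal/mol yet to fall to the minimum at the product end of the path. The step has a reaction energy that comes to -42.5 kcal/mol between the minima at the two ends of the path, in electronic energy at B3LYP-D3(BJ)/def2-SVP in the gas phase. With the geometries unchanged, a better level, ωB97M-V/def2-TZVP, gives this step a reaction energy of -52.1 kcal/mol.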